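Question: for the fragmentation of `C/C=C(/C)C(C)C(C)N` into `C/C=C(/C)CC` and `[H]/N=C\C`, what does a reader of the bare structures foresee for the barrier, for the lengths of the changing bonds and for the position of the transition state, and what does the calculation return on each point?

The forecaster thought at once of a retro-ene fragmentation. The drawn structures allow that reading. With its labels the reactant is `C/[CH:5]=[C:3](/C)[CH:9](C)[CH:1](C)[NH2:8]`. C5 and C3 share the double bond, C9 is joined to C3, C1 is joined to C9, and C1 carries the amino nitrogen N8, which bears H8. Counted round, H8, N8, C1, C9, C3 and C5 make a loop of six atoms. In the step H8 moves across this loop: C5-H8 forms, N8-H8 breaks, and C9-C1 breaks, which parts the molecule into an alkene and an imine. In the drawn products C9-C3 rises to a double bond, C1-N8 rises to a double bond, and C3-C5 drops to a single bond.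

On the barrier, the forecaster reasoned that a carbon-carbon single bond and a nitrogen-hydrogen bond would both have to be given up at the top of the path while the new pi bonds would be only partly there to pay for them. It expected the methyl groups on C3, C9 and C1 to ease the climb somewhat, by supporting the developing double bond and the nascent imine carbon. The guessed barrier was therefore expected to lie a little under that of an unsubstituted parent.

On the geometry, the forecaster pictured a transition state in which the carbon-carbon cleavage would be the advanced event and the hydrogen would be roughly midway between its two partners. C9-C1 should then be stretched beyond a single bond, and C5-H8 should still be longer than a finished carbon-hydrogen bond.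

On the position, the forecaster argued that the imine pi bond would be weaker than a carbonyl one, so that the step should cost energy overall. It reasoned that an energy-consuming step and a long carbon-carbon distance should place the saddle point on the product side.

Now the computed answer, geometry to begin with. The reacting atoms form the ring of six atoms at the saddle point, which carries a single imaginary frequency of 1242i cm-1. For the hydrogen's new bond the optimised structure has C5-H8 at 1.46 Å at the transition state, on its way to C5-H8 at 1.11 Å at the product end of the path. The blind forecast of 1.45 Å for C5-H8 at the transition state was 0.01 Å too short, which counts as a hit. The bond that the hydrogen leaves starts as N8-H8 at 1.02 Å at the reactant end of the path and stands as N8-H8 at 1.25 Å at the transition state. The carbon-carbon bond starts as C9-C1 at 1.57 Å at the reactant end of the path, and the saddle point shows C9-C1 at 2.39 Å at the transition state. As to that separation, the forecast of 2.15 Å for C9-C1 was 0.24 Å too short.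

The energies need a convention: the level is M06-2X/def2-TZVP//B3LYP-D3(BJ)/def2-SVP in the gas phase and the energies are given in electronic energy, unless something else is named; a barrier is counted from the minimum at the reactant end of the path. The step ends with a reaction energy of 15.7 kcal/mol in electronic energy between the minima at the two ends of the path at M06-2X/def2-TZVP//B3LYP-D3(BJ)/def2-SVP in the gas phase. The climb itself comes out as a 52.0 kcal/mol barrier in electronic energy above the minimum at the reactant end of the path at M06-2X/def2-TZVP//B3LYP-D3(BJ)/def2-SVP in the gas phase. On this height: the blind forecast of 48.0 kcal/mol for the barrier in electronic energy above the minimum at the reactant end of the path at M06-2X/def2-TZVP//B3LYP-D3(BJ)/def2-SVP in the gas phase was 4.0 kcal/mol too low.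

What remains is where on the path the saddle point lies, and that is a matter of bond orders; the bond orders are of Wiberg's kind, in the IAO basis and the charges are IAO charges, at B3LYP-D3(BJ)/def2-SVP. Bond by bond, C5-H8 has made 40% of its change in bond order at the transition state, N8-H8 has made 45% of its change in bond order, and C9-C1 has made 69% of its change in bond order. On average the three forming and breaking bonds stand at 51% of their change in bond order. Concerning the position, the blind forecast that the transition state would be late does not hold: the saddle point is central.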